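The reaction as drawn is `CC[N:5]=[N+:3]=[N-:4].C[C:7]#[C:2]c1cccnc1>>CC[n:5]1[n:3][n:4][c:7](C)[c:2]1-c1cccnc1`, with an ethyl group on N5 at one end of the azide, a methyl group on C7 and a pyridine ring on C2 at the two ends of the alkyne.

As drawn, from left to right, this step is a 1,3-dipolar cycloaddition of an azide to an alkyne.

The left side holds two molecules. Ethyl azide has a chain of three nitrogens, N5, N3 and N4, drawn with a plus charge on the middle atom N3 and a minus charge on the end atom N4. The other molecule is an alkyne with C2 and C7 joined by a triple bond. Its pyridine ring has six ring atoms, one of them nitrogen, and C2 is attached to the ring carbon separated from that nitrogen by one other carbon. The right side holds one molecule, a triazole: a ring of five atoms, three nitrogens and two carbons, drawn with no formal charges. N5-C2 is one new bond, and it puts the ethyl-bearing nitrogen next to the pyridine-bearing carbon. N4-C7 is the other new bond, joining the end nitrogen to the methyl-bearing carbon. The triple bond between C2 and C7 is gone, and that pair now stands as a ring bond. N5-N3 and N3-N4, drawn double in the azide, are ring bonds as well.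

All energies are electronic energies in the gas phase; each reaction energy is taken between the separate, relaxed molecules of the two sides; one set of geometries, optimised at B3LYP-D3(BJ)/def2-SVP, serves both levels. At B3LYP-D3(BJ)/def2-SVP this step's reaction energy is -71.7 kcal/mol; at B3LYP-D3(BJ)/def2-TZVP it is -63.8 kcal/mol; that is a shift of +7.9 kcal/mol. In this class, with 427 steps counted, the shift has a median of +8.2 kcal/mol, eight of ten from +7.1 kcal/mol to +9.3 kcal/mol; this step is among those counted and lies inside that span. Given a further step of the class, add 8.2 kcal/mol to its reaction energy at B3LYP-D3(BJ)/def2-SVP to estimate the one at B3LYP-D3(BJ)/def2-TZVP, with a margin of 1.1 kcal/mol (how far the span above reaches from its median); that margin is on the change of level alone. For this step the rule yields -71.7 kcal/mol plus 8.2 kcal/mol, that is -63.5 kcal/mol, against -63.8 kcal/mol at B3LYP-D3(BJ)/def2-TZVP; the difference, 0.3 kcal/mol, is inside the margin.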